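`Cl[C:6]#[N+:1][O-:7].O=C1CCC[C:4](Cl)=[CH:3]1>>O=C1CCC[C@:4]2(Cl)[O:7][N:1]=[C:6](Cl)[C@H:3]12`

`[CH:6]#[N+:1][O-:7].O=C1CCC[C:4](Cl)=[CH:3]1>>O=C1CCC[C@@:4]2(Cl)[O:7][N:1]=[CH:6][C@@H:3]12`

Each of the two reactions drawn here, read from left to right, is a 1,3-dipolar cycloaddition of a nitrile oxide to an alkene.

Same in both: the ring partner, a cyclohexenone. Its ring double bond runs between C3 and C4. C3 carries one hydrogen and sits next to the carbonyl carbon; C4 carries a chlorine and is tied to the three methylene groups that lead back round the six-membered ring to the carbonyl carbon. The carbonyl group itself is untouched in the drawing. The other partner is a nitrile oxide: C6 is triple-bonded to N1, and N1, with the positive formal charge, is singly bonded to O7, with the negative one.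

The bond changes are also shared. C6-C3 forms and O7-C4 forms. C6-N1 drops to a double bond and C3-C4 drops to a single bond. No bond breaks in the drawing.

The one group that differs stands on C6: the chloro member has a chlorine there, the hydrogen member a hydrogen. C6 is itself an atom that gains a bond. Each product is a bicycle: a new five-membered ring of C3, C4, O7, N1 and C6, fused to the six-membered ketone ring along C3-C4, with the varied group still on C6.

Both kinds of energy are computed on one set of geometries, optimised at B3LYP-D3(BJ)/def2-SVP, with the harmonic frequencies from there; every barrier below is computed at B3LYP-D3(BJ)/def2-SVP in the gas phase; either member's barrier starts from the separated molecules; gaps of 1.0 kcal/mol or less are left uncalled; to get the zero-point-corrected energy, the harmonic vibrations' zero-point energy is added to the electronic energy.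

In electronic energy the barrier is 3.5 kcal/mol for the chloro member and 9.5 kcal/mol for the hydrogen member: the two lie 6.0 kcal/mol apart, and the chloro member has the lower barrier.

For the chloro member the barrier in the zero-point-corrected energy is 4.1 kcal/mol, for the hydrogen member it is 10.6 kcal/mol; the gap is 6.5 kcal/mol, and the lower barrier is the chloro member's.

The chloro member's barrier moves by +0.6 kcal/mol from electronic energy to the zero-point-corrected energy, the hydrogen member's by +1.1 kcal/mol; the gap between the two, counted as the hydrogen member's barrier less the chloro member's, changes from +6.0 kcal/mol to +6.5 kcal/mol, by 0.5 kcal/mol.

Across 781 counted pairs of 884 reactions in this class, the sizes of the moves have these medians: 0.8 kcal/mol for a barrier, 0.2 kcal/mol for a gap; for eight of ten gaps the move is 0.4 kcal/mol or less; the order that is called in electronic energy, in 445 pairs, stands in the zero-point-corrected energy in 422, is turned round in none and is too close to call in 23; the count takes in this pair too.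

As for a further pair of this class, the gap in the zero-point-corrected energy is estimated as the gap in electronic energy, plus or minus 0.4 kcal/mol in eight cases of ten; the barriers themselves move at least twice as far: 0.8 kcal/mol in the median against 0.2 kcal/mol; none of these numbers says how accurate the harmonic treatment is.

For this pair the gap's move is 0.5 kcal/mol: beyond the 0.4 kcal/mol that covers eight cases of ten; the pair's order holds: the chloro member has the lower barrier in electronic energy and in the zero-point-corrected energy.

How often such an estimate holds was counted on some computed cases of the class; for further cases it may hold less often.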